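Which bonds change between the reactant and the product of this step, and how high is its barrier? In the reaction as drawn, `C[C:7]#[N+:6][N-:4][C:3](F)=[CH2:8]>>C[C:7]1=[N:6][N:4]=[C:3](F)[CH2:8]1`, a methyl group sits on C7, a fluorine atom sits on C3, and C8 is a methylene end bearing two hydrogens. As drawn, from left to right, this step is a 1,5-electrocyclisation of an N-vinyl nitrile imine.

The reactant is an open chain. C7 carries the methyl group and is joined by a triple bond to N6, which bears a formal positive charge. N6 is joined by a single bond to N4, which bears a formal negative charge. N4 is joined by a single bond to C3, and C3 is joined by a double bond to C8. Along the chain the atoms run C7, N6, N4, C3, C8, so the two ends of the chain are C7 and C8. These two carbons are unbonded in the reactant, and three atoms lie between them. The methyl group is the one substituent on C7 and the fluorine atom is the one substituent on C3, while N6 and N4 carry no substituent.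

C7-C8 forms, and it is the one bond of this step that forms. No bond breaks. Three further bonds are drawn with a new order. C3-C8 drops to a single bond. N4-C3 rises to a double bond. C7-N6 drops from a triple bond to a double bond. The product is a neutral five-membered ring closed by C7-C8, in which C8 now stands as a methylene group between C7 and C3.

Gas phase, electronic energies, barriers from the reactant at its lowest located minimum; the geometries come from B3LYP-D3(BJ)/def2-SVP. The barrier of this step: 19.1 kcal/mol at B3LYP-D3(BJ)/def2-SVP; 17.9 kcal/mol at B3LYP-D3(BJ)/def2-TZVP; the move, -1.2 kcal/mol. For that change the class's median is -1.2 kcal/mol over 100 steps computed alike; eight of ten lie between -1.5 kcal/mol and -0.8 kcal/mol; this step lies inside that span. For a next step of this class computed alike: add the class's median to the barrier at B3LYP-D3(BJ)/def2-SVP and allow for 0.4 kcal/mol: in eight of ten or more of these steps the sum lay that near the barrier at B3LYP-D3(BJ)/def2-TZVP. For this step the sum is 17.9 kcal/mol and the barrier at B3LYP-D3(BJ)/def2-TZVP 17.9 kcal/mol: 0.0 kcal/mol apart, within the allowance; taken as it is, the barrier at B3LYP-D3(BJ)/def2-SVP misses that at B3LYP-D3(BJ)/def2-TZVP by 1.2 kcal/mol; this step is itself among the 100 steps counted.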